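`Br[C:6]#[N+:8][O-:3].CC[C:5]#[C:1]C(=O)OC`

Look at what sits on the reacting atoms: a bromine on C6 of the nitrile oxide, an ethyl group on C5 of the alkyne, and a methyl ester on C1, the alkyne's other carbon, in `Br[C:6]#[N+:8][O-:3].CC[C:5]#[C:1]C(=O)OC>>CC[c:5]1[c:6](Br)[n:8][o:3][c:1]1C(=O)OC`.

As drawn, from left to right, this step is a 1,3-dipolar cycloaddition of a nitrile oxide to an alkyne.

The nitrile oxide, `[O-:3][N+:8]#[C:6]Br`, has C6 triply bonded to N8, and N8 singly bonded to O3. N8 carries a formal plus charge and O3 a formal minus charge. C6 bears the bromine beside its bond to N8, and O3 has N8 as its only neighbour. The alkyne, `CC[C:5]#[C:1]C(=O)OC`, has its triple bond between C5 and C1, and neither of these carbons bears a hydrogen. C5 carries the two-carbon ethyl chain, and C1 is bonded directly to the carbonyl carbon of the ester.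

The two ends of the nitrile oxide's chain, C6 and O3, are the atoms that meet the alkyne. As drawn, C6 pairs with the ethyl-bearing carbon and O3 with the ester-bearing carbon: C6-C5 forms as a new carbon-carbon bond, and O3-C1 forms as a new carbon-oxygen bond. Neither C6-N8 nor C5-C1 is drawn as a triple bond in the product, and both are bonds of the new ring. O3 stays attached to N8. The new ring has five atoms and the formal charges are gone; the bromine on C6 now stands next to the ethyl group on C5, and the ester-bearing C1 is bonded to the ring oxygen.

Geometries from B3LYP-D3(BJ)/def2-SVP; on them electronic energies in the gas phase, barriers from the separated molecules.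

Between B3LYP/def2-SVP and B3LYP-D3(BJ)/def2-SVP this step's barrier moves by -7.0 kcal/mol: from 14.5 kcal/mol to 7.5 kcal/mol.

In its class, 107 steps computed alike, the same change comes to -6.7 kcal/mol in the median and to between -8.5 kcal/mol and -5.2 kcal/mol in eight of ten: this step lies inside that span.

In eight of ten or more of these steps the class's median, added to the barrier at B3LYP/def2-SVP, gave the barrier at B3LYP-D3(BJ)/def2-SVP to within 1.8 kcal/mol: on a next step of the class computed alike allow for that much.

For this step the sum is 7.8 kcal/mol and the barrier at B3LYP-D3(BJ)/def2-SVP 7.5 kcal/mol: 0.3 kcal/mol apart, within the allowance.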